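Read the two starting materials as drawn. The methyl member is `C/[CH:7]=[CH:8]\[C:2](=[O:3])[NH:1]C` and the hydroxy member is `C/[CH:7]=[CH:8]\[C:2](=[O:3])[NH:1]O`. Each is an amide of the same butenoyl chain: N1 is bonded to the carbonyl carbon C2, C2 carries O3 and is joined to C8, and C8 is doubly bonded to C7, which bears a methyl group. N1 carries one hydrogen and one further group, and that group is the only thing that differs. It sits directly on an atom that changes its bonding.

The step itself is `C/[CH:7]=[CH:8]\[C:2](=[O:3])[NH:1]C>>C[CH:7]([CH:8]=[C:2]=[O:3])[NH:1]C` for the methyl member. N1-C2 breaks and N1-C7 forms. The product has N1 on C7 and a ketene unit made of C8, C2 and O3; for the hydroxy member it is `C[CH:7]([CH:8]=[C:2]=[O:3])[NH:1]O`. At the transition state four of the five labelled atoms form a ring, and O3 lies outside it.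

What would the group on nitrogen do to the barrier? The forecaster reasoned that the conjugation of the nitrogen lone pair with the carbonyl group is the main thing to be given up. It reasoned that a hydroxy group would pull electron density off the nitrogen, so that this member would have less conjugation to sacrifice. A methyl group was expected to do the opposite and to tighten the bond that must go. The forecaster pictured a bridging nitrogen with partial negative charge, and it thought that an oxygen substituent would steady that charge. It judged the hydroxy-bearing nitrogen to be the better leaving group as well. The forecaster thought that the greater nucleophilicity of the methyl-bearing nitrogen toward the alkene carbon would count only as secondary. The forecaster therefore expected the hydroxy member to have the lower barrier, by a moderate margin.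

A word on conventions: what follows is electronic energy at ωB97M-V/def2-TZVP on geometries from B3LYP-D3(BJ)/def2-SVP in the gas phase wherever nothing else is named, with each barrier counted from the minimum at the reactant end of the path. On which member: the blind forecast that the hydroxy member would have the lower barrier holds: the barrier in electronic energy above the minimum at the reactant end of the path at ωB97M-V/def2-TZVP//B3LYP-D3(BJ)/def2-SVP in the gas phase for the methyl member, 58.5 kcal/mol, is higher than that for the hydroxy member, 51.1 kcal/mol. The barrier in electronic energy above the minimum at the reactant end of the path at ωB97M-V/def2-TZVP//B3LYP-D3(BJ)/def2-SVP in the gas phase of the hydroxy member lies 7.4 kcal/mol below that of the methyl member. As for the size of that gap, the blind forecast of 3.0 kcal/mol for the gap by which the hydroxy member would lie below the other, both barriers taken in electronic energy above the minimum at the reactant end of the path at ωB97M-V/def2-TZVP//B3LYP-D3(BJ)/def2-SVP in the gas phase, came out 4.4 kcal/mol too small.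

Now the transition states, bond by bond, starting at the nitrogen that carries the changed group. For what comes next, by bond order is meant the Wiberg bond order in the IAO basis, at B3LYP-D3(BJ)/def2-SVP. In the calculation, at the transition state of the hydroxy member, N1-C2 is less advanced than N1-C7. Set side by side, the two members are about the same in the mean share of their change in bond order that the two forming and breaking bonds have made, the share of its change in bond order that N1-C7 has made, the share of its change in bond order that N1-C2 has made and the synchronicity, all at the transition state.

Where does each step end? For the two ketene products, the reaction energy in electronic energy between the minima at the two ends of the path at ωB97M-V/def2-TZVP//B3LYP-D3(BJ)/def2-SVP in the gas phase for the hydroxy member, 16.6 kcal/mol, is lower than that for the methyl member, 22.4 kcal/mol.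

The geometries' own level gives its own pair of barriers. The methyl member has a 58.1 kcal/mol barrier in electronic energy above the minimum at the reactant end of the path at B3LYP-D3(BJ)/def2-SVP in the gas phase for the methyl member. The hydroxy member has a 51.0 kcal/mol barrier in electronic energy above the minimum at the reactant end of the path at B3LYP-D3(BJ)/def2-SVP in the gas phase for the hydroxy member.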